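The question is how high the barrier of the step `FC(F)(F)/[CH:3]=[CH:9]/[CH:6]=[CH2:5].Fc1c(F)c(F)c(C[CH:1]=[O:2])c(F)c1F>>Fc1c(F)c(F)c(C[C@H:1]2[CH2:5][CH:6]=[CH:9][C@@H:3](C(F)(F)F)[O:2]2)c(F)c1F` stands and what its transition state looks like. The forecaster saw the two structures, the bonds that change and what was asked, and it saw no number of the calculation.

As drawn, from left to right, this step is a hetero-Diels-Alder reaction of a diene with a heterodienophile.

Partner A is `[CH2:5]=[CH:6]/[CH:9]=[CH:3]/C(F)(F)F`, which bears C3, C5, C6 and C9, and partner B is `[O:2]=[CH:1]Cc1c(F)c(F)c(F)c(F)c1F`, which bears C1 and O2. Partner A carries the trifluoromethyl group on C3, and C5 is its unsubstituted methylene end. In partner B, C1 is the carbonyl carbon, joined to O2 and to a methylene group that links it to the pentafluorophenyl ring. C5-C1 and C3-O2 form in the same step and close the six-membered ring of the product. C5-C6, C9-C3 and C1-O2 drop to single bonds, and C6-C9 rises to a double bond.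

The answer starts from the forecast. The forecaster reasoned that both partners were poor in electrons. It argued that the trifluoromethyl group would lower the orbitals of partner A and draw density from C3. It thought the pentafluorophenyl ring, one carbon removed from the carbonyl, would do little to enrich that group. The forecaster judged a carbonyl without an acid to be a poor partner in this step. It expected no favourable match of polarity between the two molecules. The forecaster reasoned that the lost freedom of two molecules would add to the barrier in free energy. From these points the forecaster inferred its figure for the barrier.

For the geometry, the forecaster reasoned that C5 would carry the larger coefficient of the diene and that C1 was the electrophilic end of the carbonyl. It expected the trifluoromethyl group to delay bonding at C3. It also expected the oxygen to be a weak nucleophile toward the diene carbon. The forecaster therefore expected a shorter distance for C5-C1 than for C3-O2. The forecaster judged that the transition state would be central, with both new bonds clearly forming and both short of their product lengths.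

Now the calculation, taking the geometry next and the energies at the end. As to the course of the step, the path runs in one stage. The reacting atoms of the endo transition state form a ring of six atoms.

The optimised structure has C5-C1 at 2.03 Å at the transition state; the forecast of 2.06 Å for C5-C1 proved 0.03 Å too long, which counts as a hit. The carbon-oxygen contact in that structure is C3-O2 at 2.03 Å. The forecast of 2.20 Å for C3-O2 proved 0.17 Å too long. At the product end of the path the two new bonds stand at C5-C1 at 1.54 Å at the product end of the path and C3-O2 at 1.41 Å.

How far have the bonds come? Charges are IAO charges and bond orders are Wiberg bond orders in the IAO basis, at B3LYP-D3(BJ)/def2-SVP. The new bonds show a bond order of 0.49 for C5-C1 at the transition state and a bond order of 0.35 for C3-O2. C5-C1 has covered 49% of the way to its product bond order, and C3-O2 has covered 36% of the way to its product bond order. On average the two forming bonds stand at 43% of their change in bond order, and the structure has a synchronicity of 0.84 at the transition state. Along the carbon chain of partner A the saddle point shows a bond order of 1.42 for C6-C9 at the transition state, a bond order of 1.40 for C5-C6 and a bond order of 1.46 for C9-C3. The carbonyl of partner B shows a bond order of 1.43 for C1-O2. On the look of the saddle point, the blind forecast that the transition state would be central holds: the transition state is central.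

The energies remain. Unless the sentence names something else, read every energy as free energy (harmonic, 1 M) at ωB97M-V/def2-TZVP on geometries from B3LYP-D3(BJ)/def2-SVP in the gas phase and every barrier as measured from the separated molecules. What does it cost to bring the partners into their shapes at the saddle point? The electronic distortion energy of partner B at B3LYP-D3(BJ)/def2-SVP in the gas phase, 16.6 kcal/mol, is smaller than that of partner A, 28.6 kcal/mol. Against this cost stands an electronic interaction energy of -27.5 kcal/mol between the two distorted partners at the transition state at B3LYP-D3(BJ)/def2-SVP in the gas phase. In the frontier orbitals of the separate partners, the gap from the HOMO of partner B to the LUMO of partner A at B3LYP-D3(BJ)/def2-SVP, 5.5 eV, is smaller than the gap from the HOMO of partner A to the LUMO of partner B at B3LYP-D3(BJ)/def2-SVP, 6.0 eV.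

For the whole step the calculation has a -11.6 kcal/mol reaction energy in free energy (harmonic, 1 M) between the separate, relaxed molecules of the two sides at ωB97M-V/def2-TZVP//B3LYP-D3(BJ)/def2-SVP in the gas phase. The electronic profile of the path has a 17.6 kcal/mol barrier in electronic energy above the separated molecules at B3LYP-D3(BJ)/def2-SVP in the gas phase. The barrier that the question asks for comes out as a 40.7 kcal/mol barrier in free energy (harmonic, 1 M) above the separated molecules at ωB97M-V/def2-TZVP//B3LYP-D3(BJ)/def2-SVP in the gas phase. The blind forecast of 34.0 kcal/mol for the barrier in free energy (harmonic, 1 M) above the separated molecules at ωB97M-V/def2-TZVP//B3LYP-D3(BJ)/def2-SVP in the gas phase proved 6.7 kcal/mol too low.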